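Let us start with the bonds. Two new bonds are needed between `C=C/C=C/[c:8]1o[cH:3][cH:7][cH:1]1` and `N#C/[CH:4]=[CH:9]/Cl`: C8-C9 forms, and C3-C4 forms. C8 is the ring carbon of the five-membered oxygen ring that carries the butadienyl chain, and C3 is the unsubstituted carbon on the other side of the ring oxygen. C9 bears the chlorine and C4 bears the cyano group.

Inside the ring the drawn double bonds have to be redistributed. C8-C1 drops to a single bond, C7-C3 drops to a single bond, and C1-C7 rises to a double bond. In the alkene, C9-C4 drops to a single bond. What we draw on the right is the oxygen-bridged bicycle `C=C/C=C/[C@:8]12O[C@H:3]([CH:7]=[CH:1]1)[C@@H:4](C#N)[C@@H:9]2Cl`, with the butadienyl chain untouched on the bridgehead C8. At the saddle point the reacting atoms form a ring of six atoms, and the approach located here is the exo one.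

Now we want an energy, and with it a convention: the level is B3LYP-D3(BJ)/def2-SVP in the gas phase and the energies are given in electronic energy, unless something else is named; a barrier is counted from the separated molecules. How high is the climb at the geometry's own level, and what is left over once both bonds are closed? The optimised structures give a barrier of 20.0 kcal/mol in electronic energy above the separated molecules at B3LYP-D3(BJ)/def2-SVP in the gas phase. Across the step we get a reaction energy of -2.8 kcal/mol in electronic energy between the separate, relaxed molecules of the two sides at B3LYP-D3(BJ)/def2-SVP in the gas phase.

What do the other levels say on those same structures? We keep the basis set and take away the correction term in the name, and the single points return a barrier of 29.9 kcal/mol in electronic energy above the separated molecules at B3LYP/def2-SVP//B3LYP-D3(BJ)/def2-SVP in the gas phase. As a difference, set against B3LYP-D3(BJ)/def2-SVP, B3LYP/def2-SVP//B3LYP-D3(BJ)/def2-SVP raises the barrier, counted from the separated molecules, by 9.9 kcal/mol, both in electronic energy in the gas phase. For the two sides we then have a reaction energy of 6.9 kcal/mol in electronic energy between the separate, relaxed molecules of the two sides at B3LYP/def2-SVP//B3LYP-D3(BJ)/def2-SVP in the gas phase.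

Next we keep the corrected name and change the basis set, and the calculation finds a barrier of 18.8 kcal/mol in electronic energy above the separated molecules at B3LYP-D3(BJ)/6-31G(d)//B3LYP-D3(BJ)/def2-SVP in the gas phase. Here set against B3LYP-D3(BJ)/def2-SVP, B3LYP-D3(BJ)/6-31G(d)//B3LYP-D3(BJ)/def2-SVP lowers the barrier, counted from the separated molecules, by 1.2 kcal/mol, both in electronic energy in the gas phase. The accompanying balance is a reaction energy of -4.8 kcal/mol in electronic energy between the separate, relaxed molecules of the two sides at B3LYP-D3(BJ)/6-31G(d)//B3LYP-D3(BJ)/def2-SVP in the gas phase.

The remaining level changes both parts of the name, and it yields a barrier of 18.6 kcal/mol in electronic energy above the separated molecules at M06-2X/6-311+G(d,p)//B3LYP-D3(BJ)/def2-SVP in the gas phase. It comes with a reaction energy of -9.7 kcal/mol in electronic energy between the separate, relaxed molecules of the two sides at M06-2X/6-311+G(d,p)//B3LYP-D3(BJ)/def2-SVP in the gas phase. For the barrier, set against B3LYP-D3(BJ)/def2-SVP, M06-2X/6-311+G(d,p)//B3LYP-D3(BJ)/def2-SVP lowers the barrier, counted from the separated molecules, by 1.4 kcal/mol, both in electronic energy in the gas phase.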